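Look at the bonds to be made and broken in `CC(=O)[N-:3][N+:7](C)=[CH2:4].N#C[CH:6]=[CH2:8]>>CC(=O)[N:3]1[N:7](C)[CH2:4][C@@H:6](C#N)[CH2:8]1`: C4-C6 and N3-C8 are the two new bonds, C4-N7 drops to a single bond, C6-C8 drops to a single bond, and no bond breaks outright. What are you looking at on the left? The species `[CH2:4]=[N+:7](C)[N-:3]C(C)=O` offers a chain of three reacting atoms, N3, N7 and C4. N3 carries the acetyl group and a formal negative charge, N7 carries a methyl group and a formal positive charge, and C4 is a methylene end, joined to N7 by a double bond. The partner, `[CH2:8]=[CH:6]C#N`, brings two reacting atoms: C6 bears the cyano group and one hydrogen, and C8 is a methylene end, joined to C6 by a double bond.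

Three atoms and two atoms: how do they join? Read it from the labels. C4 bonds to C6, the alkene carbon with the cyano group, and N3 bonds to C8, the methylene end. The two nitrogens stay bonded to each other, and that closes a ring. What do you get on the right? The product `CC(=O)[N:3]1[CH2:8][C@H:6](C#N)[CH2:4][N:7]1C` is a five-membered ring of two nitrogens and three carbons, with both formal charges gone. The acetyl group stays on N3, the methyl group stays on N7, and the cyano group stays on C6, which now stands between the two methylene carbons C4 and C8. At the saddle point between these structures, the ring of the reacting atoms has the exo shape.

No structure was relaxed in a solvent: each number there rests on single points at the gas-phase geometries and is set against the gas phase; energies are electronic, at B3LYP-D3(BJ)/def2-SVP, the barrier counted from the complex of the two partners; 0.5 kcal/mol or less counts as about the same. How high is this pass? The calculation gives a barrier of 4.8 kcal/mol in the gas phase. For acetonitrile, the conductor-like model lowers the barrier by 0.7 kcal/mol; SMD lowers it by 1.0 kcal/mol. For toluene, the conductor-like model lowers the barrier by 0.3 kcal/mol; SMD lowers it by 0.4 kcal/mol: both count as about the same as in the gas phase. Acetonitrile and toluene leave the barrier about where the other does, 0.4 kcal/mol apart, both in the conductor-like model. Charges are IAO charges. The labelled atoms are N3, N7, C4, C6 and C8 as drawn; at them C4-C6 and N3-C8 form, and C4-N7 and C6-C8 each drop to a single bond. The labelled atoms bear 0.16 e less charge, whatever its sign, at the transition state than at the reactant end of the path. In every 100 steps computed alike whose labelled atoms bear over 0.10 e less charge, signs aside, at the transition state, acetonitrile in the conductor-like model lowers the barrier in 31, raises it in 33 and leaves it about the same in 36: this step belongs to the 31 with the lower barrier; in SMD acetonitrile lowers this step's barrier.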